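Which bonds have to be made and broken in `COC(=O)[c:1]1c(=O)o[cH:5][cH:4][cH:9]1.FC(F)(F)[CH:3]=[CH2:7]>>COC(=O)[C@@:1]12C(=O)O[C@@H:5]([CH:4]=[CH:9]1)[CH2:7][C@H:3]2C(F)(F)F`?

The step drawn here, read from left to right, is a Diels-Alder reaction of a 2-pyrone with an alkene.

Two bonds form, C1-C3 and C5-C7, and the drawing breaks no bond outright. Everything else that it changes is a change of bond order.

What are the two molecules? The pyrone is a six-membered ring of five carbons and one oxygen. Its ring oxygen links C5 to a ring carbonyl carbon, and that carbonyl carbon is bonded to C1. The four atoms C1, C9, C4 and C5 form an unbroken chain of ring carbons, drawn with double bonds at C1-C9 and C4-C5. The alkene is the two-carbon unit C3-C7.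

What sits at the reacting atoms? C1 carries the methyl ester group and has no hydrogen. C5 carries one hydrogen beside the ring oxygen. C3 carries the trifluoromethyl group and one hydrogen, and C7 is a methylene end.

Which end meets which? C1 bonds to C3, the carbon with the trifluoromethyl group, and C5 bonds to the methylene carbon C7.

What happens to the double bonds? C1-C9 and C4-C5 each drop to a single bond, C9-C4 rises to a double bond, and C3-C7 drops to a single bond.

What is new in the product? A six-membered carbon ring runs through C1, C3, C7, C5, C4 and C9, and the ring carbonyl and ring oxygen of the pyrone now bridge C1 and C5 across it.

B3LYP-D3(BJ)/def2-SVP for energies, geometries and harmonic frequencies alike, ideal gases at 298.15 K and 1 atm each; in this class two molecules meet at the saddle point, and barriers count from the separated molecules. To the electronic barrier are added the changes in zero-point energy and thermal enthalpy and the entropy term, which is minus the temperature times the change in entropy. In electronic energy the barrier is 13.5 kcal/mol, in free energy 29.3 kcal/mol: this step's correction comes to +15.8 kcal/mol. At the saddle point the two partners travel and tumble as one body; the free motion that is lost shows in the entropy term, +15.2 kcal/mol by itself. Among 180 steps of this class the correction runs from +14.8 kcal/mol to +16.3 kcal/mol in four cases of five, with +15.5 kcal/mol as its median; the step told here lies inside that range. An estimate for a further step of the class: its electronic barrier and 15.5 kcal/mol on top, give or take 0.8 kcal/mol; at least four counted steps in five bear that out. The rule's answer for this step is 29.0 kcal/mol, the calculated barrier 29.3 kcal/mol; they part by 0.3 kcal/mol: inside the margin.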